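In `CCOc1cc2[c:6]([C:2](=[O:9])[O-:3])[n:10][o:4][c:1]2cc1F>>CCOc1cc([C:6]#[N:10])[c:1]([O-:4])cc1F.[C:2](=[O:9])=[O:3]`, two bonds have to break: C2-C6 and N10-O4.

The step drawn here, read from left to right, is a Kemp decarboxylation, in which a 1,2-benzisoxazole-3-carboxylate loses carbon dioxide as the N-O bond breaks, drawn as one step.

What do the structures give to work with? The reactant carries a five-membered ring fused to a benzene ring, and the benzene ring bears an ethoxy group and a fluorine. The carboxylate carbon C2 sits on C6, C6 is joined to N10, N10 to O4, and O4 to C1 of the benzene ring. So the two bonds to be broken flank C6-N10. In the products, C6-N10 has become the triple bond of the cyano group, O3-C2 has risen to a double bond in carbon dioxide, and the negative formal charge has moved from O3 to O4.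

None of that tells us what actually happens, and several things have to be known. Is there an intermediate between the two cleavages? How stretched is each bond at the saddle point? Which of them has gone further? How high is the climb?

Take the intermediate. In the calculation, the path has a single stage.

Now the geometry. The path opens with C2-C6 measuring 1.53 Å at the reactant end of the path and N10-O4 measuring 1.40 Å. The optimised saddle structure has C2-C6 at 1.81 Å and N10-O4 at 2.12 Å at the transition state.

Can lengths of two different kinds of bond be set side by side? A second measure is needed: by bond order is meant the Wiberg bond order in the IAO basis, by charge the IAO charge, at B3LYP-D3(BJ)/ma-def2-SVP (with p functions on hydrogen). How much of its change has each breaking bond made? C2-C6 stands at 46% of its change in bond order at the transition state, and N10-O4 stands at 67% of its change in bond order. As for the sequence, along the path C2-C6 lags behind N10-O4.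

Where, then, does this structure lie between the two ends? The two breaking bonds have made 57% of their change in bond order on average at the transition state, and the saddle point is central. The calculation also assigns a synchronicity of 0.81 at the transition state.

The negative charge has to end on O4, and how much of it has arrived there remains open. The path opens with a charge of -0.20 e on O4 at the reactant end of the path, and the saddle structure holds a charge of -0.52 e on O4 at the transition state.

What of the bonds that stay? The saddle structure has a bond order of 1.66 for O3-C2, a bond order of 1.66 for C2-O9 and a bond order of 2.13 for C6-N10.

That leaves the energy, and the convention has to be fixed beforehand. Unless something else is named, barriers are counted from the minimum at the reactant end of the path and given in electronic energy, in a conductor-like polarizable continuum model of acetonitrile, at ωB97M-V/def2-TZVP//B3LYP-D3(BJ)/ma-def2-SVP (with p functions on hydrogen); the geometries were optimised in that medium too.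

For the passage through this saddle point, the calculation gives a barrier of 29.1 kcal/mol at ωB97M-V/def2-TZVP//B3LYP-D3(BJ)/ma-def2-SVP (with p functions on hydrogen) in a conductor-like polarizable continuum model of acetonitrile, in electronic energy, above the minimum at the reactant end of the path.

And where does the step end? It closes on `CCOc1cc(C#N)c([O-])cc1F` and `O=C=O`, with a reaction energy of -25.2 kcal/mol at ωB97M-V/def2-TZVP//B3LYP-D3(BJ)/ma-def2-SVP (with p functions on hydrogen) in a conductor-like polarizable continuum model of acetonitrile, in electronic energy, between the minima at the two ends of the path.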